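Question: for the step `c1csc([C:7]#[CH:6])c1.C[B:4](C)[Cl:9]>>C[B:4](C)/[CH:6]=[C:7](/c1cccs1)[Cl:9]`, what becomes of the barrier and the reaction energy when the same structures are taken through several levels of theory?

Two bonds have to be made, C6-B4 and C7-Cl9, and one has to be broken, B4-Cl9. C6-C7 is drawn as a triple bond in the alkyne and as a double bond in the product. The step drawn here, read from left to right, is a haloboration of an alkyne, boron and the halogen adding to one side over four centres. C6 is the end of the alkyne and carries its hydrogen, C7 carries the thiophene ring, and B4 carries two methyl groups beside Cl9. In the product, boron stands on C6 and chlorine on C7, and both methyl groups stay on boron.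

The saddle point and the minima on both sides were optimised at B3LYP-D3(BJ)/def2-SVP, and every other level is a single point on those structures. What does going from the level of the optimisation to each of the others do to the barrier? How high is the barrier at each level? What reaction energy goes with each?

Read every energy as electronic energy at B3LYP-D3(BJ)/def2-SVP in the gas phase unless the sentence names something else, and every barrier as measured from the complex of the two partners.

The shifts come first, taken one functional after another and then one basis set after another. In the calculation, with B3LYP-D3(BJ)/def2-SVP as the reference, PBE0-D3(BJ)/def2-TZVP//B3LYP-D3(BJ)/def2-SVP gives a barrier, counted from the complex of the two partners, that is 1.8 kcal/mol lower, in electronic energy in the gas phase. Next, with B3LYP-D3(BJ)/def2-SVP as the reference, ωB97X-D/def2-SVP//B3LYP-D3(BJ)/def2-SVP gives a barrier, counted from the complex of the two partners, that is 3.5 kcal/mol higher, in electronic energy in the gas phase. For the next basis set, with B3LYP-D3(BJ)/def2-SVP as the reference, ωB97X-D/6-311+G(d,p)//B3LYP-D3(BJ)/def2-SVP gives a barrier, counted from the complex of the two partners, that is 4.8 kcal/mol higher, in electronic energy in the gas phase. With the last basis set, with B3LYP-D3(BJ)/def2-SVP as the reference, ωB97X-D/def2-TZVP//B3LYP-D3(BJ)/def2-SVP gives a barrier, counted from the complex of the two partners, that is 4.8 kcal/mol higher, in electronic energy in the gas phase.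

Now the barriers themselves, beginning from the level of the optimisation. The step has a barrier in electronic energy above the complex of the two partners at B3LYP-D3(BJ)/def2-SVP in the gas phase that comes to 14.5 kcal/mol. The same saddle point then carries a barrier in electronic energy above the complex of the two partners at PBE0-D3(BJ)/def2-TZVP//B3LYP-D3(BJ)/def2-SVP in the gas phase that comes to 12.7 kcal/mol. Next stands a barrier in electronic energy above the complex of the two partners at ωB97X-D/def2-SVP//B3LYP-D3(BJ)/def2-SVP in the gas phase that comes to 18.0 kcal/mol. After that comes a barrier in electronic energy above the complex of the two partners at ωB97X-D/6-311+G(d,p)//B3LYP-D3(BJ)/def2-SVP in the gas phase that comes to 19.3 kcal/mol. The series closes with a barrier in electronic energy above the complex of the two partners at ωB97X-D/def2-TZVP//B3LYP-D3(BJ)/def2-SVP in the gas phase that comes to 19.3 kcal/mol.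

The reaction energies remain, in the same order of levels. The step comes with a reaction energy in electronic energy between the minima at the two ends of the path at B3LYP-D3(BJ)/def2-SVP in the gas phase that comes to -9.2 kcal/mol. The same pair of minima then carries a reaction energy in electronic energy between the minima at the two ends of the path at PBE0-D3(BJ)/def2-TZVP//B3LYP-D3(BJ)/def2-SVP in the gas phase that comes to -12.2 kcal/mol. Next stands a reaction energy in electronic energy between the minima at the two ends of the path at ωB97X-D/def2-SVP//B3LYP-D3(BJ)/def2-SVP in the gas phase that comes to -8.8 kcal/mol. After that comes a reaction energy in electronic energy between the minima at the two ends of the path at ωB97X-D/6-311+G(d,p)//B3LYP-D3(BJ)/def2-SVP in the gas phase that comes to -5.4 kcal/mol. The series closes with a reaction energy in electronic energy between the minima at the two ends of the path at ωB97X-D/def2-TZVP//B3LYP-D3(BJ)/def2-SVP in the gas phase that comes to -7.1 kcal/mol.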